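Which bonds have to be made and broken between the labelled atoms in `C[C:4]#[N+:7][N-:3]/[C:9](C)=[N:5]/c1ccc(C(F)(F)F)cc1>>C[c:4]1[n:7][n:3][c:9](C)[n:5]1-c1ccc(C(F)(F)F)cc1`, and how large is the barrier of this step?

The step drawn here, read from left to right, is a ring closure of an N-imidoyl nitrile imine to a 4H-1,2,4-triazole.

C4-N5 has to be made, and no bond between the labelled atoms has to be broken outright. The reactant is an open chain of five labelled atoms: C4, N7, N3, C9 and N5. At one end, C4 bears a methyl group and is drawn triple-bonded to N7, which carries the formal positive charge. N7 is bonded to N3, which carries the formal negative charge. These three atoms make up the nitrile imine unit. N3 is bonded to C9, the imidoyl carbon, which bears the second methyl group and is drawn double-bonded to N5. At the other end, N5 bears a phenyl ring with a trifluoromethyl group para to it. The two ends of the chain, C4 and N5, are the atoms that have to meet. As C4-N5 forms, C4-N7 goes from a triple to a double bond as drawn, N3-C9 rises to a double bond, and C9-N5 drops to a single bond. New in the product, written with localised double bonds, is a five-membered ring closed by C4-N5, in which N5 is bonded to C4 as well as to C9 and the formal charges on N7 and N3 are gone.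

One level throughout, B3LYP-D3(BJ)/def2-SVP, geometries and harmonic frequencies included; 298.15 K, an ideal gas at 1 atm; in this class one molecule passes through the saddle point; each barrier is taken from the reactant at its lowest located minimum.

From electronic to Gibbs free energy a barrier adds three changes: zero-point energy, thermal enthalpy, and entropy times minus the temperature.

In free energy the barrier of this step reads 6.3 kcal/mol, in electronic energy 5.5 kcal/mol: they differ by the correction, +0.8 kcal/mol.

+1.8 kcal/mol is the entropy term by itself: translation and nearly all rotation of the single molecule carry through to the saddle point unchanged.

33 steps of the class are counted: their median correction is +0.7 kcal/mol, and four of five run from +0.4 kcal/mol to +1.2 kcal/mol; this step's correction lies inside that range.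

To estimate a further step of this class, add 0.7 kcal/mol to its electronic barrier and expect to be within 0.5 kcal/mol, as for at least four in five counted steps.

The rule's answer for this step is 6.2 kcal/mol, the calculated barrier 6.3 kcal/mol; they part by 0.1 kcal/mol: inside the margin.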